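`C=C[C:5]#[N+:1][O-:2].O=C1C=CC(=O)[CH:4]=[C:6]1Br`

Student: When this nitrile oxide adds to the bromoquinone, what happens to the bonds along the way, and where does the top of the hill lie?

Tutor: Begin with the ring of five reacting atoms: C5, N1 and O2 from one partner, C6 and C4 from the other. The three-atom partner is `C=C[C:5]#[N+:1][O-:2]`. In it C5 carries a vinyl group and is drawn with a triple bond to N1, which bears a formal positive charge; O2 bears the negative one. The other partner is `O=C1C=CC(=O)[CH:4]=[C:6]1Br`, a six-membered ring with two carbonyl groups. C6 carries the bromine, and its neighbour C4 carries a hydrogen. The product is `C=C[C:5]1=[N:1][O:2][C@@:6]2(Br)C(=O)C=CC(=O)[C@@H:4]12`.

Now read the changes off the drawings. C5-C4 forms, and O2-C6 forms. A new ring is thereby fused onto the old one. C5-N1 drops to a double bond. C4-C6 drops to a single bond. N1 and O2 remain joined in the product.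

That leaves three questions which the drawings cannot settle. How high is the barrier? Where on the path does the transition state stand? Do the two new bonds close side by side, or one after the other?

Two conventions are needed to follow the path. On the energies, barriers are counted from the complex of the two partners; unless something else is named they are given in electronic energy, in the gas phase, at B3LYP-D3(BJ)/def2-SVP. On the bonds, by bond order is meant the Wiberg bond order in the IAO basis, by charge the IAO charge.

Walk from the reactant end and stop at the top of the energy curve. What matters there is the distance between C5 and C4, the distance between O2 and C6, and the bond order across each gap. In the calculation, at 33% of the stretch of the path in which the bonds change the electronic energy at B3LYP-D3(BJ)/def2-SVP in the gas phase is 14.7 kcal/mol above the complex of the two partners, with C5-C4 at 2.09 Å (bond order 0.35), O2-C6 at 2.33 Å (0.21).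

Where does the transition state stand? On this path the transition state comes at 33% of the stretch of the path in which the bonds change. The climb along the path comes out as a 14.7 kcal/mol barrier in electronic energy above the complex of the two partners at B3LYP-D3(BJ)/def2-SVP in the gas phase. A single-point energy on the same geometries yields a 17.1 kcal/mol barrier in electronic energy above the complex of the two partners at ωB97M-V/def2-TZVP//B3LYP-D3(BJ)/def2-SVP in the gas phase.

You can now set the two contacts at that point side by side and see for yourself how each one stands. The question of sequence concerns the whole path and gets its own answer. As for the sequence, along the path O2-C6 lags behind C5-C4.

Finally go on to the product end of the path. Look at the same two contacts again, and at where the energy stands relative to the starting complex. Computed for that end, at 96% of the stretch of the path in which the bonds change the electronic energy at B3LYP-D3(BJ)/def2-SVP in the gas phase is 19.1 kcal/mol below the complex of the two partners, with C5-C4 at 1.54 Å (bond order 0.94), O2-C6 at 1.55 Å (0.85).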